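Study note. The forecaster could see the structures, the bonds that change, the level and the medium. It could see no number from the calculation: no energy, no length, no bond order.

The reaction as drawn is `COC(=O)[CH-:1][N+:7](=O)[O-].C/[CH:2]=[CH:6]/[N+:5](=O)[O-]>>COC(=O)[C@@H:1]([N+:7](=O)[O-])[C@@H:2](C)[CH:6]=[N+:5]([O-])[O-]`.

The step drawn here, read from left to right, is a conjugate addition to a nitroalkene.

To keep the atoms straight, partner A is `COC(=O)[CH-:1][N+:7](=O)[O-]`, which bears C1 and N7, and partner B is `C/[CH:2]=[CH:6]/[N+:5](=O)[O-]`, which bears C2, N5 and C6. C1 carries the ester group, the nitro group through N7, one hydrogen and the formal negative charge. C2 carries the methyl group and is double-bonded to C6, and C6 carries the other nitro group through N5. Reading from left to right, C1-C2 forms, C2-C6 drops to a single bond, C6-N5 rises to a double bond and the double bond from N5 to oxygen drops to a single bond. In the drawn product, formal negative charges sit on the two oxygens on N5.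

Now the forecast. The forecaster reasoned that the two groups on C1 would spread the negative charge and make C1 a reluctant donor. That reluctance should push the barrier up. The forecaster expected the nitro group on C6 to polarise the double bond strongly. The forecaster thought that C2 would then take the incoming electron pair with little distortion. The methyl group on C2 was thought to matter only slightly. The forecaster concluded that the barrier would come from the balance of these effects.

For the shape of the saddle point, the forecaster expected a clearly downhill step since a new sigma bond would be gained and the product anion would be stabilised. The forecaster reasoned that a downhill addition to a very good acceptor should reach its transition state before the midpoint. The forecaster pictured the forming bond still long at that point and the geometry early.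

Now to the calculation itself. The level is ωB97M-V/def2-TZVP//B3LYP-D3(BJ)/ma-def2-SVP (with p functions on hydrogen) in a conductor-like polarizable continuum model of dimethyl sulfoxide and the energies are given in electronic energy, unless something else is named; a barrier is counted from the separated molecules; the geometries were optimised in that medium too.

How high is the climb? On the geometries optimised at B3LYP-D3(BJ)/ma-def2-SVP (with p functions on hydrogen), the saddle point's and those of the minima on both sides, the barrier in electronic energy above the separated molecules in a conductor-like polarizable continuum model of dimethyl sulfoxide comes to 3.0 kcal/mol at B3LYP-D3(BJ)/def2-TZVP, 4.0 kcal/mol at M06-2X/def2-TZVP, 6.2 kcal/mol at ωB97X-D/def2-TZVP and 4.7 kcal/mol at ωB97M-V/def2-TZVP.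

The blind forecast of 10.0 kcal/mol for the barrier in electronic energy above the separated molecules at ωB97M-V/def2-TZVP//B3LYP-D3(BJ)/ma-def2-SVP (with p functions on hydrogen) in a conductor-like polarizable continuum model of dimethyl sulfoxide came out 5.3 kcal/mol too high.

How is the cost shared between the two molecules? The electronic distortion energy of partner A at B3LYP-D3(BJ)/ma-def2-SVP (with p functions on hydrogen) in a conductor-like polarizable continuum model of dimethyl sulfoxide, 5.0 kcal/mol, is smaller than that of partner B, 10.9 kcal/mol. Against those two costs stands an electronic interaction energy of -14.8 kcal/mol between the two distorted partners at the transition state at B3LYP-D3(BJ)/ma-def2-SVP (with p functions on hydrogen) in a conductor-like polarizable continuum model of dimethyl sulfoxide.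

Next, the frontier orbitals. Partner A has the HOMO of partner A at -6.1 eV at B3LYP-D3(BJ)/ma-def2-SVP (with p functions on hydrogen), and partner B has the LUMO of partner B at -3.0 eV at B3LYP-D3(BJ)/ma-def2-SVP (with p functions on hydrogen). Counted both ways, the gap from the HOMO of partner A to the LUMO of partner B at B3LYP-D3(BJ)/ma-def2-SVP (with p functions on hydrogen), 3.1 eV, is smaller than the gap from the HOMO of partner B to the LUMO of partner A at B3LYP-D3(BJ)/ma-def2-SVP (with p functions on hydrogen), 6.8 eV.

Across the whole step, the calculation has a -13.4 kcal/mol reaction energy in electronic energy between the separate, relaxed molecules of the two sides at ωB97M-V/def2-TZVP//B3LYP-D3(BJ)/ma-def2-SVP (with p functions on hydrogen) in a conductor-like polarizable continuum model of dimethyl sulfoxide.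

Then the new bond. For C1-C2, the optimised structures have C1-C2 at 1.57 Å at the product end of the path and C1-C2 at 2.14 Å at the transition state.

The forecast of 2.20 Å for C1-C2 came out 0.06 Å too long, which counts as a hit.

What remains is how far the bonds have come. The bond orders are of Wiberg's kind, in the IAO basis, at B3LYP-D3(BJ)/ma-def2-SVP (with p functions on hydrogen). Along the path the bonds change in one stage. Here the calculation shows a C1-C2 bond order of 0.39 at the transition state and a C2-C6 bond order of 1.39. It also shows a C6-N5 bond order of 1.20 and a C1-N7 bond order of 1.12. C1-C2 has covered 41% of the way to its product bond order.

As for the position of the saddle point along the path, the blind forecast that the transition state would be early does not hold: the saddle point is central.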